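The ring of reacting atoms at the saddle point of `O=[N+]([O-])/[CH:3]=[CH:4]/[CH:1]=[CH2:7].C/[N:5]=[CH:8]/C1CCC1>>C[N:5]1[C@@H:3]([N+](=O)[O-])[CH:4]=[CH:1][CH2:7][C@H:8]1C1CCC1` has six members: C3, C4, C1 and C7 from the nitro-bearing chain, C8 and N5 from its partner. As drawn, from left to right, this step is a hetero-Diels-Alder reaction of a diene with a heterodienophile. The diene `[CH2:7]=[CH:1]/[CH:4]=[CH:3]/[N+](=O)[O-]` is a chain of four carbons with the nitro group on C3 and a methylene end at C7. The heterodienophile `C/[N:5]=[CH:8]/C1CCC1` carries a methyl group on N5 and a cyclobutyl group on C8. Reading across the arrow, C7-C8 and C3-N5 are the two new bonds. C8-N5 drops to a single bond, C4-C3 drops to a single bond, C7-C1 drops to a single bond and C1-C4 rises to a double bond. The product `C[N:5]1[C@H:8](C2CCC2)[CH2:7][CH:1]=[CH:4][C@@H:3]1[N+](=O)[O-]` is a six-membered ring of five carbons and one nitrogen, with the nitro group on C3 and the cyclobutyl group on C8, both next to N5. Its one ring double bond is C1-C4. The saddle point is endo, with the cyclobutyl group as the reference group.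

In the calculation, the saddle point and the minima on both sides were optimised at B3LYP-D3(BJ)/def2-SVP in gas phase. Every other level below is a single point on those geometries. How high is the barrier at the geometry's own level, and what does the reaction energy come to? What does a single point at PBE0-D3(BJ)/def2-SVP give for each, and what does PBE0-D3(BJ)/def2-TZVP give? By how much, and in which direction, does each barrier differ from the one at the geometry's own level?

Unless the sentence names something else, read every energy as electronic energy at B3LYP-D3(BJ)/def2-SVP in the gas phase and every barrier as measured from the separated molecules. Start with the level of the geometry. The calculation finds a 17.8 kcal/mol barrier in electronic energy above the separated molecules at B3LYP-D3(BJ)/def2-SVP in the gas phase. Across the whole step stands a reaction energy that comes to -39.0 kcal/mol in electronic energy between the separate, relaxed molecules of the two sides at B3LYP-D3(BJ)/def2-SVP in the gas phase.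

The next level keeps the basis set and exchanges the functional. That single point returns a 15.4 kcal/mol barrier in electronic energy above the separated molecules at PBE0-D3(BJ)/def2-SVP//B3LYP-D3(BJ)/def2-SVP in the gas phase. For the whole step it has a reaction energy that comes to -48.0 kcal/mol in electronic energy between the separate, relaxed molecules of the two sides at PBE0-D3(BJ)/def2-SVP//B3LYP-D3(BJ)/def2-SVP in the gas phase. Set against B3LYP-D3(BJ)/def2-SVP, PBE0-D3(BJ)/def2-SVP//B3LYP-D3(BJ)/def2-SVP lowers the barrier, counted from the separated molecules, by 2.4 kcal/mol; both barriers are in electronic energy in the gas phase.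

The last level keeps this functional and exchanges the basis set. Here the saddle point comes out with a 19.2 kcal/mol barrier in electronic energy above the separated molecules at PBE0-D3(BJ)/def2-TZVP//B3LYP-D3(BJ)/def2-SVP in the gas phase. The whole step then carries a reaction energy that comes to -39.2 kcal/mol in electronic energy between the separate, relaxed molecules of the two sides at PBE0-D3(BJ)/def2-TZVP//B3LYP-D3(BJ)/def2-SVP in the gas phase. Set against B3LYP-D3(BJ)/def2-SVP, PBE0-D3(BJ)/def2-TZVP//B3LYP-D3(BJ)/def2-SVP raises the barrier, counted from the separated molecules, by 1.4 kcal/mol; both barriers are in electronic energy in the gas phase.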